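I start with what the forecaster could see. It had the drawn structures, the list of bonds that change, the level and the medium. It had no energy, no length and no bond order from the calculation.

The reactant is `[OH:3][CH:4]1CN=NN1`, a five-membered ring. C4 carries H4 and a hydroxyl group, O3 with H3. The products are `[O:3]=[C:4]1CN=NN1` and `[H][H]`. I read the changes off the drawing. C4-H4 breaks. O3-H3 breaks. H3-H4 forms. C4-O3 rises to a double bond. The reacting atoms are C4, O3, H3 and H4, so they close a ring of four atoms at the saddle point. I commit to that and move on.

Now the forecaster's reasoning. The forecaster reasoned that nothing helps the two hydrogens to find each other across the carbon-oxygen bond. It pictured a hydride-like hydrogen leaving carbon and a proton-like hydrogen leaving oxygen, and it thought that this reorganisation would be costly. The barrier was therefore expected to be very large. The forecaster thought that the lone pair of the ring nitrogen next to C4 would donate into the developing carbonyl group, so it expected a barrier below that of a bare alcohol. The azo unit was thought to be too remote to count. The forecaster assumed an energy-consuming step, and it concluded that the transition state would lie toward the product side. Both breaking bonds were expected to be well stretched. The forecaster argued that C4-H4 should be stretched more than O3-H3, since the hydride-like hydrogen would travel farther.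

That is the forecast. Now I take the calculation, one item at a time.

Geometry comes before energy. I begin with the bond from carbon to hydrogen. The optimised structures have C4-H4 measuring 1.10 Å at the reactant end of the path and C4-H4 measuring 1.71 Å at the transition state. The forecast of 1.55 Å for C4-H4 was 0.16 Å too short.

Next the hydroxyl bond. Here I find O3-H3 measuring 0.97 Å at the reactant end of the path and O3-H3 measuring 1.23 Å at the transition state. For this length, the forecast of 1.30 Å for O3-H3 was 0.07 Å too long, which counts as a hit.

Then the new bond between the two hydrogens. The computed path has H3-H4 measuring 1.11 Å and H3-H4 measuring 0.76 Å at the product end of the path.

Now the height of the saddle point. One convention is needed for this: what follows is electronic energy at ωB97M-V/def2-TZVP on geometries from B3LYP-D3(BJ)/def2-SVP in the gas phase wherever nothing else is named, with each barrier counted from the minimum at the reactant end of the path. I look at the other two functionals and then at the reference one. The geometry level itself yields a barrier in electronic energy above the minimum at the reactant end of the path at B3LYP-D3(BJ)/def2-SVP in the gas phase that comes to 78.7 kcal/mol. A second functional yields a barrier in electronic energy above the minimum at the reactant end of the path at M06-2X/def2-TZVP//B3LYP-D3(BJ)/def2-SVP in the gas phase that comes to 85.0 kcal/mol. The reference functional yields a barrier in electronic energy above the minimum at the reactant end of the path at ωB97M-V/def2-TZVP//B3LYP-D3(BJ)/def2-SVP in the gas phase that comes to 82.8 kcal/mol. On the height, then: the blind forecast of 76.0 kcal/mol for the barrier in electronic energy above the minimum at the reactant end of the path at ωB97M-V/def2-TZVP//B3LYP-D3(BJ)/def2-SVP in the gas phase was 6.8 kcal/mol too low.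

The step as a whole has an 11.4 kcal/mol reaction energy in electronic energy between the minima at the two ends of the path at ωB97M-V/def2-TZVP//B3LYP-D3(BJ)/def2-SVP in the gas phase.

What remains is how far the bonds have come at the saddle point. I need a definition for that: the bond orders are of Wiberg's kind, in the IAO basis and the charges are IAO charges, at B3LYP-D3(BJ)/def2-SVP. I go bond by bond. C4-H4 stands at 70% of its change in bond order at the transition state. O3-H3 stands at 60% of its change in bond order. H3-H4 stands at 32% of its change in bond order. Averaged, the three forming and breaking bonds have made 54% of their change in bond order on average. As to where the saddle point stands along the path, the blind forecast that the transition state would be late does not hold: the transition state is central.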